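`C[C:9](C)=[CH2:2].C[C:4](N)=[O:6]`

Bonds to account for are C4-C9, O6-C2, C9-C2 and C4-O6, all in this reaction: `C[C:9](C)=[CH2:2].C[C:4](N)=[O:6]>>C[C:4]1(N)[O:6][CH2:2][C:9]1(C)C`. A carbon-carbon bond forms, a carbon-oxygen bond forms, a carbon-carbon double bond becomes a single bond and a carbon-oxygen double bond becomes a single bond: this step and the other members of its class, steps that start from two molecules, taken from a public data set and computed anew, share this pattern of bonds. Of a structure only the changing bonds, and which of them have an atom in common, decide on membership; 10 non-hydrogen atoms is the largest member's size.

The alkene `C[C:9](C)=[CH2:2]` is isobutene. Its double bond joins C9 and C2. C9 is the substituted end and carries two methyl groups, while C2 is a methylene end with two hydrogens. The amide `C[C:4](N)=[O:6]` is acetamide. Its carbonyl carbon C4 carries a methyl group and an amino group, and O6 is the carbonyl oxygen, bonded to C4 alone. Neither molecule has a ring or a formal charge. Two bonds form between the molecules. C4-C9 forms, joining the carbonyl carbon to the substituted alkene end, and O6-C2 forms, joining the carbonyl oxygen to the methylene end. C9-C2 drops to a single bond, and C4-O6 drops to a single bond. The product `C[C:4]1(N)[O:6][CH2:2][C:9]1(C)C` is an oxetane, with a new four-membered ring of C4, O6, C2 and C9. In that ring C4 now bears the methyl group and the amino group, C9 bears its two methyl groups, and C2 is a methylene between O6 and C9.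

The two barriers told here count from the separated molecules; in this class two molecules meet at the saddle point; all at B3LYP-D3(BJ)/def2-SVP in the gas phase, the geometries and harmonic frequencies too. A barrier with zero-point energy is the electronic barrier plus the change in the energy that vibrations retain at absolute zero. This step has an electronic barrier of 61.8 kcal/mol; with zero-point energy it stands at 62.8 kcal/mol: a correction of +1.0 kcal/mol. 181 steps counted for the class: a median correction of +1.0 kcal/mol, four in five between +0.1 kcal/mol and +2.0 kcal/mol; this step's correction lies inside that range. To estimate a further step of this class, add 1.0 kcal/mol to its electronic barrier and expect to be within 1.0 kcal/mol, as for at least four in five counted steps. On this step the rule predicts 62.8 kcal/mol, the calculation finds 62.8 kcal/mol, 0.0 kcal/mol away, inside the margin.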